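Two bonds change partners in `C[C:4]([C:2]#[C:3][NH2:8])([OH:5])[CH2:6]O>>C/[C:4](=[C:2](/[C-:3]=[NH2+:8])[CH2:6]O)[OH:5]`. The reactant as drawn is a tertiary alcohol whose carbinol carbon carries a methyl group, a hydroxymethyl group and an alkyne capped by an amino group. The hydroxymethyl carbon leaves the carbinol carbon for the neighbouring alkyne carbon: C4-C6 breaks and C6-C2 forms. The product is drawn as an enol with a carbanion next to an iminium nitrogen.

In e, and in the order reactant end of the path, transition state, product end, the labelled atoms bear these IAO charges, at B3LYP-D3(BJ)/def2-SVP: N8 -0.47, -0.40, -0.35; C3 0.04, -0.18, -0.18; C2 -0.16, -0.23, -0.18; C6 -0.02, -0.02, -0.05; C4 0.21, 0.28, 0.30; O5 -0.55, -0.47, -0.45. C3 is the alkyne carbon that bears the amino nitrogen N8, and the product drawing places the formal negative charge on it; in the calculation, on the way to the transition state C3 has become more negative by 0.22 e: the largest such shift among the labelled atoms. By the transition state the larger part of the shift in charge on the labelled atoms has taken place.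

Again reactant end, transition state, product end of the path: the Wiberg orders (IAO basis, at B3LYP-D3(BJ)/def2-SVP) of the bonds that change: C6-C2 0.01, 0.46, 1.01; C4-C6 0.95, 0.38, 0.01; N8-C3 1.21, 1.40, 1.54; C2-C3 2.65, 1.75, 1.23; C4-C2 1.03, 1.25, 1.47; C4-O5 0.91, 1.07, 1.24. At the transition state C6, C4 and C2 make up a three-membered ring, the migrating hydroxymethyl carbon bridging the two carbons between which it travels. The synchronicity at the transition state is 0.86: it is counted only over the bonds that form or break (C6-C2 and C4-C6), not over those that only change their order, and 1 would mean that all of them have gone through the same share of their change in bond order. C3 lies outside that ring, joined to C2 on one side and to N8 on the other, and both of these bonds are drawn differently in the product. The Wiberg orders of an atom's own changing bonds, summed at the reactant end of the path, then at the transition state, then at the product end: C3 (N8-C3 and C2-C3): 3.86, 3.15, 2.77, with a value at the transition state that is neither its lowest nor its highest by as much as 0.10. For the passage of the hydroxymethyl carbon C6 across the C4-C2 bond the computed result is a barrier in electronic energy above the minimum at the reactant end of the path at ωB97M-V/def2-TZVP//B3LYP-D3(BJ)/def2-SVP in the gas phase that comes to 60.1 kcal/mol.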